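Question: for the step `C1CC1[CH2:7][OH:8].CC/[CH:3]=[N:1]/C>>C1CC1[CH:7]=[O:8].CC[CH2:3][NH:1]C`, how high is the barrier and what does the transition state look like?

From these structures alone one would expect the alcohol to hand two hydrogens to the imine in one cyclic transition state. The forecaster reasoned that swapping a carbon-nitrogen double bond for a carbon-oxygen double bond and an oxygen-hydrogen bond for a nitrogen-hydrogen bond should roughly cancel. It concluded that the step should be close to thermoneutral and that the transition state should sit near the middle of the path.

The step drawn here, read from left to right, is an uncatalysed transfer of two hydrogens from an alcohol to an imine. To fix the names, partner A is `[OH:8][CH2:7]C1CC1`, which bears C7, H8, H7 and O8, and partner B is `CC/[CH:3]=[N:1]/C`, which bears N1 and C3. In partner A, C7 carries a cyclopropyl ring, H7 and the hydroxyl group O8-H8. In partner B, C3 is doubly bonded to N1, with an ethyl group on C3 and a methyl group on N1. As drawn, H7-C3 and H8-N1 form, while H7-C7 and O8-H8 break. C7-O8 rises to a double bond and C3-N1 drops to a single bond.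

The forecaster expected the cyclopropyl group to lower the barrier somewhat by easing the partial positive character at C7. It expected the ethyl and methyl groups to make the imine a weaker acceptor and to push the barrier back up. It judged that neither effect would be large. It reasoned that the intrinsic cost of the double transfer would be the main term, with charge separation at the saddle point. It argued that bringing two molecules together should add a further entropy cost in free energy. It expected H7 to sit roughly equidistant from C7 and C3. The forecaster expected H7-C7 to be a little shorter than H7-C3 because C7 would hold H7 somewhat more tightly and C3 would accept it reluctantly.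

Now to the calculation: here the level is ωB97M-V/def2-TZVP//B3LYP-D3(BJ)/def2-SVP in the gas phase, energies are told in free energy (harmonic, 1 atm) and a barrier is measured from the separated molecules, save where something else is named. The balance of the step is a reaction energy of -5.3 kcal/mol between the separate, relaxed molecules of the two sides, in free energy (harmonic, 1 atm) at ωB97M-V/def2-TZVP//B3LYP-D3(BJ)/def2-SVP in the gas phase. The climb to the saddle point is the next question. The barrier in free energy (harmonic, 1 atm) above the separated molecules in the gas phase, always with the saddle point and the minima on both sides as optimised at B3LYP-D3(BJ)/def2-SVP, comes to 29.5 kcal/mol at B3LYP-D3(BJ)/def2-SVP, 34.1 kcal/mol at B3LYP-D3(BJ)/def2-TZVP, 39.1 kcal/mol at M06-2X/6-311+G(d,p), 28.1 kcal/mol at PBE0-D3(BJ)/def2-SVP and 39.2 kcal/mol at ωB97M-V/def2-TZVP. The blind forecast of 42.0 kcal/mol for the barrier in free energy (harmonic, 1 atm) above the separated molecules at ωB97M-V/def2-TZVP//B3LYP-D3(BJ)/def2-SVP in the gas phase came out 2.8 kcal/mol too high.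

What the two molecules pay at the saddle point can be split by partner. The electronic distortion energy of partner A at B3LYP-D3(BJ)/def2-SVP in the gas phase, 61.5 kcal/mol, is larger than that of partner B, 11.3 kcal/mol. The two partners meet with an electronic interaction energy of -53.4 kcal/mol between the two distorted partners at the transition state at B3LYP-D3(BJ)/def2-SVP in the gas phase. The saddle point has a single imaginary frequency of 1032i cm-1, and the path runs in one stage.

Now the moving hydrogens, with H7 taken from the giving side. There C7 shows H7-C7 at 1.11 Å at the reactant end of the path and H7-C7 at 1.27 Å at the transition state. The forecast of 1.34 Å for H7-C7 came out 0.07 Å too long, which counts as a hit. On the receiving side, the optimised path pairs H7-C3 at 1.12 Å at the product end of the path with H7-C3 at 1.54 Å at the transition state. The forecast of 1.40 Å for H7-C3 came out 0.14 Å too short. For the second hydrogen, H8, the optimised structure has O8-H8 at 1.36 Å and H8-N1 at 1.15 Å.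

That leaves the look of the transition state. For this, bond orders are Wiberg bond orders in the IAO basis and charges are IAO charges, at B3LYP-D3(BJ)/def2-SVP. Between the heavy atoms the structure carries a bond order of 1.28 for C7-O8 at the transition state and a bond order of 1.42 for C3-N1. On the path of H8, O8-H8 has made 64% of its change in bond order, and H8-N1 has made 63% of its change in bond order. On the path of H7, H7-C7 has made 36% of its change in bond order, and H7-C3 has made 34% of its change in bond order. On average the four forming and breaking bonds stand at 49% of their change in bond order. The blind forecast that the transition state would be central holds: the saddle point is central.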